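Which bonds change in the step `Cl[C:1]#[N+:9][O-:2].C[C:8](C(F)(F)F)=[O:4]>>C[C@@:8]1(C(F)(F)F)[O:2][N:9]=[C:1](Cl)[O:4]1`, and how high is its barrier?

In `[O-:2][N+:9]#[C:1]Cl` a chlorine atom sits on C1, the carbon end of the chain of C1, N9 and O2, and in `C[C:8](=[O:4])C(F)(F)F` a methyl group and a trifluoromethyl group sit on the carbonyl carbon C8, next to the carbonyl oxygen O4.

The step drawn here, read from left to right, is a 1,3-dipolar cycloaddition of a nitrile oxide to a carbonyl group.

In the nitrile oxide, C1 is joined to N9 by a triple bond as drawn, and N9 is joined to O2 by a single bond. N9 bears a formal positive charge and O2 a formal negative charge. C1 has chlorine as its one other neighbour and bears no hydrogen. In the ketone, C8 is joined to O4 by a double bond, and O4 has no other neighbour.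

Two bonds form in this step. C1-O4 forms, joining the carbon end of the nitrile oxide to the carbonyl oxygen. O2-C8 forms, joining the oxygen end of the nitrile oxide to the carbonyl carbon. C1-N9 drops to a double bond. O4-C8 drops to a single bond. The link between N9 and O2 is drawn as a single bond on both sides of the arrow. The formal charges on these two atoms are absent from the product.

New in `C[C@@:8]1(C(F)(F)F)[O:2][N:9]=[C:1](Cl)[O:4]1` is a five-membered ring of two oxygen atoms, one nitrogen atom and two carbon atoms. C1 now bears chlorine, O4 and a double bond to N9. C8 now bears the methyl group, the trifluoromethyl group, O2 and O4, four different neighbours, and it is drawn as a stereocentre with one configuration.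

Counted from the separated molecules: electronic energies, gas phase, geometries from B3LYP-D3(BJ)/def2-SVP throughout. This step's barrier reads 4.4 kcal/mol at B3LYP-D3(BJ)/def2-SVP and 7.4 kcal/mol at B3LYP-D3(BJ)/def2-TZVP, a move by +3.0 kcal/mol. Its class, 47 steps computed alike, has a median of +2.7 kcal/mol for that change, with eight of ten from +1.5 kcal/mol to +3.6 kcal/mol: this step lies inside that span. In eight of ten or more of these steps the class's median, added to the barrier at B3LYP-D3(BJ)/def2-SVP, gave the barrier at B3LYP-D3(BJ)/def2-TZVP to within 1.2 kcal/mol: on a next step of the class computed alike allow for that much. For this step too the sum came within the allowance: 7.1 kcal/mol, 0.3 kcal/mol from its barrier at B3LYP-D3(BJ)/def2-TZVP; with nothing added the two barriers lie 3.0 kcal/mol apart; this step is itself among the 47 steps counted.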